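`[CoH:1]<-1(<-[C-]#[O+])(<-[P:5](C)(C)C)(<-[C-]#[O+])<-[CH2:2]=[CH:3]1CN(c1nc(nc(n1)C)Nc1c(C)cccc1C)CC=C`

Around Co1 sit the hydrogen H1 and the alkene C2-C3, held side-on, with further ligands beside them: `[CoH:1]<-1(<-[C-]#[O+])(<-[P:5](C)(C)C)(<-[C-]#[O+])<-[CH2:2]=[CH:3]1CN(c1nc(nc(n1)C)Nc1c(C)cccc1C)CC=C>>[Co:1]([C@H:3](CN(CC=C)c1nc(C)nc(n1)Nc1c(C)cccc1C)[CH3:2])(<-[C-]#[O+])(<-[C-]#[O+])<-[P:5](C)(C)C`. The ligands of Co1 at the start include trimethylphosphine and two carbon monoxide ligands. C3 carries a methylene group leading to an amine nitrogen, and that nitrogen bears a free allyl group and a triazine ring with a methyl and a dimethylanilino substituent. The step is a hydride shift from cobalt to the end carbon of a bound alkene. C2-H1 forms while Co1-H1 and Co1-C2 turn into an agostic contact. In the final drawing C3 is the sole carbon of the former alkene bonded to Co1, C2 has become a methyl group, and C3 is a stereocentre. The origin of the coordinates and energies is the neural network potential OrbMol v2; OrbMol v2 was fitted to ωB97M-V/def2-TZVPD, and a small network trained at that level on like steps corrected geometries and energies alike.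

The drawing leaves several matters open. Which spin state holds along the path? The complex was taken as a singlet throughout. How many arrangements of the ligands around Co1 enter the calculation? One arrangement of the ligands was computed. Does the free allyl group get a trial of its own? No other reactive group of the molecule was examined. How does the alkene lie at the start? At the start the alkene lies across the line from Co1 to H1, so its turn is part of the climb. Where does P5 stand relative to H1? On Co1, P5 starts opposite H1, and at the end it stands beside H1. What becomes of the contact between Co1 and C2? Though it is not drawn, at the end H1 and C2 are still held by Co1, an agostic contact.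

The lengths around the travelling hydrogen come first. Before the step Co1-H1 is 1.46 Å, at the saddle point 1.49 Å, after the step 1.75 Å. C2-H1 runs from 1.64 Å in the transition state to 1.16 Å after the step. At the transition state Co1-C2 comes to 2.10 Å; it is 2.06 Å before the step and 2.20 Å after the step. The carbons of the former alkene follow: C3-C2 comes to 1.41 Å in the transition structure, against 1.40 Å before the step and 1.50 Å after the step, and Co1-C3 passes from 2.05 Å in the transition state to 1.95 Å after the step. Angles describe the hydrogen in transit: at the transition state the angle C3-Co1-H1 comes to 88°, and the angle Co1-H1-C2 measures 84° in the transition state.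

Counting starts at the first minimum, in gas-phase electronic energy. The path passes over a 9.5 kcal/mol barrier. The path was traced from a single starting conformer. Counted from the start, the final form is 2.3 kcal/mol higher. The final form then faces a barrier of 7.2 kcal/mol for the way back. What of the zero-point term? The electronic energies include no zero-point energy, while a hydrogen moves in this step. The calculation did not choose which carbon ends on cobalt; the drawing set it.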